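When `N#CC[N:6]=[N+:3]=[N-:5]` adds across the double bond of `CC(C)(C)O/[CH:1]=[CH:2]/C`, what does each of the two possible orientations look like at its transition state, and how high is each barrier?

Start with the drawn structures. The azide is a chain of three nitrogens. N6 carries the cyanomethyl group, N3 is the central nitrogen bonded to both others, and N5 is the terminal nitrogen with no substituent. The cyano group stands one carbon away from N6, on the methylene of the cyanomethyl group. In the alkene, C1 carries the tert-butoxy group through its oxygen atom and C2 carries a methyl group, and each of these two carbons also holds one hydrogen. The two ends of the azide differ and the two ends of the double bond differ, so two pairings are possible.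

One pairing, the tert-butoxy-bearing carbon at terminal nitrogen path, is drawn as `N#CC[N:6]=[N+:3]=[N-:5].CC(C)(C)O/[CH:1]=[CH:2]/C>>CC(C)(C)O[C@@H:1]1[N:5]=[N:3][N:6](CC#N)[C@H:2]1C`. N6-C2 and N5-C1 form. C1, with its tert-butoxy group, is now bonded to N5, and C2, with its methyl group, to N6. The other pairing, the tert-butoxy-bearing carbon at substituted nitrogen path, is drawn as `N#CC[N:6]=[N+:3]=[N-:5].CC(C)(C)O/[CH:1]=[CH:2]/C>>CC(C)(C)O[C@@H:1]1[N:6](CC#N)[N:3]=[N:5][C@H:2]1C`. N6-C1 and N5-C2 form. Here C1 is bonded to N6, which still carries the cyanomethyl group, and C2 is bonded to N5.

On either path two bonds form, and the product holds a five-membered ring of C1, C2, N5, N3 and N6, with N3 and N5 joined by a double bond as drawn. C1-C2 and N6-N3 each drop to a single bond. The paths therefore differ in the partners of the two carbons and go by their names. Several things are open. How far have the new bonds come at each transition state? Do the two new bonds of a path advance evenly? How high is each barrier, and which path does the calculation favour?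

Take the tert-butoxy-bearing carbon at terminal nitrogen path. The reacting atoms form a ring of five atoms at its saddle point, and the optimised structure has lengths of 2.16 Å for N6-C2 and 2.19 Å for N5-C1 at the transition state of the tert-butoxy-bearing carbon at terminal nitrogen path. Bond orders are Wiberg bond orders in the IAO basis, at B3LYP-D3(BJ)/def2-SVP. On that measure, on average the two forming bonds stand at 33% of their change in bond order at the transition state of the tert-butoxy-bearing carbon at terminal nitrogen path.

The tert-butoxy-bearing carbon at substituted nitrogen path also passes through a ring of five reacting atoms. Its saddle point has lengths of 2.36 Å for N6-C1 and 2.04 Å for N5-C2 at the transition state of the tert-butoxy-bearing carbon at substituted nitrogen path. On average the two forming bonds stand at 32% of their change in bond order.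

With both saddle points in view, the next question is their height. Unless something else is named, an energy here is an electronic energy at ωB97M-V/def2-TZVP on geometries from B3LYP-D3(BJ)/def2-SVP in the gas phase and a barrier is counted from the separated molecules. Going from the tert-butoxy-bearing carbon at substituted nitrogen path to the tert-butoxy-bearing carbon at terminal nitrogen path raises the barrier in electronic energy above the separated molecules at ωB97M-V/def2-TZVP//B3LYP-D3(BJ)/def2-SVP in the gas phase by 2.2 kcal/mol, from 17.9 kcal/mol to 20.1 kcal/mol. On these two barriers, the tert-butoxy-bearing carbon at substituted nitrogen path is favoured over the tert-butoxy-bearing carbon at terminal nitrogen path, of the paths computed.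

What sets the two transition states apart? Start with their place on the path: the transition state is early in both paths. The average progress of the new bonds comes next: the mean share of their change in bond order that the two forming bonds have made at the transition state of the tert-butoxy-bearing carbon at substituted nitrogen path, 32%, and that at the transition state of the tert-butoxy-bearing carbon at terminal nitrogen path, 33%, are about the same. Is that progress shared evenly between the two new bonds of each path? The synchronicity at the transition state of the tert-butoxy-bearing carbon at terminal nitrogen path, 0.97, is larger than that at the transition state of the tert-butoxy-bearing carbon at substituted nitrogen path, 0.67.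

The lengths give the same question bond by bond. On the path with the tert-butoxy-bearing carbon at the terminal nitrogen, N6-C2 at the transition state of the tert-butoxy-bearing carbon at terminal nitrogen path, 2.16 Å, and N5-C1, 2.19 Å, are about the same. For the other path, N6-C1 at the transition state of the tert-butoxy-bearing carbon at substituted nitrogen path, 2.36 Å, is longer than N5-C2, 2.04 Å, and N5-C2 is further along than N6-C1 at the transition state of the tert-butoxy-bearing carbon at substituted nitrogen path.

What of the two products, the rings `C[C@H]1[C@H](OC(C)(C)C)N=NN1CC#N` and `C[C@@H]1N=NN(CC#N)[C@H]1OC(C)(C)C`? The reaction energy in electronic energy between the separate, relaxed molecules of the two sides at ωB97M-V/def2-TZVP//B3LYP-D3(BJ)/def2-SVP in the gas phase on the tert-butoxy-bearing carbon at substituted nitrogen path, -38.4 kcal/mol, is lower than that on the tert-butoxy-bearing carbon at terminal nitrogen path, -35.4 kcal/mol.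

A second pair of barriers remains: the barrier in electronic energy above the separated molecules at B3LYP-D3(BJ)/def2-SVP in the gas phase on the tert-butoxy-bearing carbon at substituted nitrogen path, 9.4 kcal/mol, is lower than that on the tert-butoxy-bearing carbon at terminal nitrogen path, 13.1 kcal/mol.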